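Take the two molecules as drawn and look at what sits on and next to the reacting atoms: `CCC[C:1](=[C:4]=[O:10])[C:6](C)=[O:2].C[CH:8]=[O:9]>>CCC[C:1]1=[C:6](C)[O:2][C@H:8](C)[O:9][C:4]1=[O:10]`. As drawn, from left to right, this step is a [4+2] cycloaddition of an alpha-oxoketene with a carbonyl compound to a 1,3-dioxin-4-one. In the first molecule you find C1 carrying a propyl chain and two further carbons: the ketene carbon C4, which bears O10, and the ketone carbon C6, which bears a methyl group and O2. What does the partner bring? It is acetaldehyde, with a methyl group and a hydrogen on C8, and O9 as its carbonyl oxygen. Which bonds must form? There are two: O2-C8 and C4-O9. And the double bonds? C8-O9 drops to a single bond, O2-C6 drops to a single bond, C1-C4 drops to a single bond, and C6-C1 rises to a double bond. What do you have in the product? You have a new six-membered ring with O2 and O9 in it. C8 is now a stereocentre bearing its methyl group, its hydrogen and both of these oxygens, and C4 now bears O9 beside its carbonyl oxygen O10. Counted from the separated molecules: electronic energies, gas phase, geometries from B3LYP-D3(BJ)/def2-SVP throughout. This step's barrier is 3.5 kcal/mol at B3LYP-D3(BJ)/def2-SVP and 7.6 kcal/mol at B3LYP-D3(BJ)/def2-TZVP: it moves by +4.1 kcal/mol. For that change the class's median is +4.2 kcal/mol over 86 steps computed alike; eight of ten lie between +3.4 kcal/mol and +5.4 kcal/mol; this step lies inside that span. The barrier at B3LYP-D3(BJ)/def2-TZVP of a next step computed alike is estimated by its barrier at B3LYP-D3(BJ)/def2-SVP with the class's median added, give or take 1.2 kcal/mol: eight of ten or more of the counted steps lay inside. With nothing added this step's barrier at B3LYP-D3(BJ)/def2-SVP lies 4.1 kcal/mol from the one at B3LYP-D3(BJ)/def2-TZVP; the class's median brings it to 7.7 kcal/mol, which is 0.1 kcal/mol off: within the allowance. This step belongs to the 86 steps counted.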